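`COC(=O)[C:3]1=[CH:9][C@@H:7]2C[C@@H](C(=O)C(F)(F)F)[C@H:5]1[O:8][C:6]2=O`

C7-C6 and C5-O8 are the two bonds to watch in this step: `COC(=O)[C:3]1=[CH:9][C@@H:7]2C[C@@H](C(=O)C(F)(F)F)[C@H:5]1[O:8][C:6]2=O>>COC(=O)[C:3]1=[CH:5][C@H](C(=O)C(F)(F)F)C[CH:7]=[CH:9]1.O=[C:6]=[O:8]`. The step drawn here, read from left to right, is a retro-Diels-Alder loss of carbon dioxide from the bicyclic adduct of a 2-pyrone and an alkene.

On the left stands a single molecule, a bridged lactone. Its carbon skeleton is a six-membered ring that runs through C3, C9, C7, a methylene carbon, a carbon carrying a trifluoroacetyl group, and C5, and from there back to C3. A two-atom bridge spans that ring from C7 to C5. It consists of C6, which carries the carbonyl oxygen, and O8, the ring oxygen of the lactone. C7 and C5 are the bridgeheads, and each carries one hydrogen.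

Now the bookkeeping, bond by bond. C7-C6 breaks and C5-O8 breaks. No new bond joins two atoms that were unlinked on the left. C6 and O8 stay joined as the bridge leaves, O8-C6 rises to a double bond, and with the carbonyl oxygen already on C6 the departing piece is carbon dioxide. In the six-membered ring, C9-C3 drops to a single bond, while C7-C9 and C3-C5 each rise to a double bond. The ring that remains is a diene, with its two double bonds linked through C9-C3.

Next, what stands on and around the reacting atoms. C3 carries the methyl ester, and that group stays on C3 in the diene. C9 carries one hydrogen. C5 has C3 as one carbon neighbour and the carbon with the trifluoroacetyl group as the other. C7 has C9 as one carbon neighbour, the methylene carbon as another and C6 as the third. C6 has no substituent of its own beyond its carbonyl oxygen, O8 and C7. On the right, the trifluoroacetyl group is still on its own ring carbon, now next to the new double bond at C5, and the methylene carbon links that carbon to C7.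

How far a bond has come means the share that it has made of its change in Wiberg bond order between the path's two ends; energies are electronic, at B3LYP-D3(BJ)/def2-SVP, in the gas phase, counted from the minimum at the reactant end of the path. The step has a barrier of 32.2 kcal/mol and a reaction energy of -9.7 kcal/mol. The saddle point in numbers: C7-C6 1.82 Å (bond order 0.56) and C5-O8 2.13 Å (bond order 0.29). There the two breaking bonds have come 54% of their way on the mean; in its class, 246 steps computed alike, the median is 54% and eight of ten lie between 53% and 55%: this step lies at that median. These steps split at their median reaction energy, -9.5 kcal/mol: the more downhill half has its saddle points at a median of 54%, the other half at 54%: within a point of each other: in this class the two halves do not part; this step is of the more downhill half. Three classes, computed alike and ordered by their median reaction energies, each with that median and, behind it, the median of how far the bonds have come at its saddle points: 3,936 steps of the kind a Diels-Alder reaction: -35.1 kcal/mol, 35%; this step's own class, 246 steps: -9.5 kcal/mol, 54%; 328 steps of the kind a loss of carbon monoxide from a furan-2,3-dione to an alpha-oxoketene: +19.0 kcal/mol, 68%. In 0 of every 100 steps of this step's class the bond that stands in C7-C6's place is further along at the saddle point than the one in C5-O8's, in 100 the other way round; in 0 the two are level or no call can be made; in this step C5-O8 is the further along. Eight of ten or more of the steps of this step's class keep within one point of its median; allow for as much on a next step of the class.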